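`[H]/[N:3]=[CH:4]/OC[CH:8](N)[CH2:7]O`

Let us start with the bonds on the board. C8-H8 breaks and C7-H7 breaks. C4-H8 forms and N3-H7 forms. We read this off `[H]/[N:3]=[CH:4]/OC[CH:8](N)[CH2:7]O>>N/[C:8](CO[CH2:4][NH2:3])=[CH:7]/O`. The starting molecule `[H]/[N:3]=[CH:4]/OC[CH:8](N)[CH2:7]O` carries an imine-type unit, N3 doubly bonded to C4, joined through an oxygen and a methylene group to C8. C8 bears an amino group and H8, and its neighbour C7 bears a hydroxyl group and H7. Two hydrogens leave neighbouring carbons and land on the two ends of the double bond between N3 and C4. In the drawn structures C4-N3 drops to a single bond, and C8-C7 rises to a double bond, which leaves `N/[C:8](CO[CH2:4][NH2:3])=[CH:7]/O`. At the saddle point the reacting atoms form a ring of six atoms: C8, H8, C4, N3, H7 and C7.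

Now we want energies, and we fix our convention: unless something else is named, an energy here is an electronic energy at B3LYP-D3(BJ)/def2-SVP in the gas phase, and a barrier is counted from the minimum at the reactant end of the path. How high is the climb for moving two hydrogens in the same step? Our optimised structures yield a barrier of 62.8 kcal/mol in electronic energy above the minimum at the reactant end of the path at B3LYP-D3(BJ)/def2-SVP in the gas phase. And where does the product end lie? The two minima are separated by an 11.3 kcal/mol reaction energy in electronic energy between the minima at the two ends of the path at B3LYP-D3(BJ)/def2-SVP in the gas phase.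

What do we read when we change the level and keep these optimised structures? We begin by taking the dispersion term away, which leaves a barrier of 64.0 kcal/mol in electronic energy above the minimum at the reactant end of the path at B3LYP/def2-SVP//B3LYP-D3(BJ)/def2-SVP in the gas phase. Said the other way round, at B3LYP-D3(BJ)/def2-SVP, in electronic energy, the D3(BJ) dispersion term lowers the barrier, counted from the minimum at the reactant end of the path, by 1.2 kcal/mol. For the product end we then have an 11.0 kcal/mol reaction energy in electronic energy between the minima at the two ends of the path at B3LYP/def2-SVP//B3LYP-D3(BJ)/def2-SVP in the gas phase.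

Next on our list is a single point that returns a barrier of 71.8 kcal/mol in electronic energy above the minimum at the reactant end of the path at M06-2X/def2-TZVP//B3LYP-D3(BJ)/def2-SVP in the gas phase. As for the shift, set against B3LYP-D3(BJ)/def2-SVP, M06-2X/def2-TZVP//B3LYP-D3(BJ)/def2-SVP raises the barrier, counted from the minimum at the reactant end of the path, by 9.0 kcal/mol, both in electronic energy in the gas phase. Alongside it comes a 12.8 kcal/mol reaction energy in electronic energy between the minima at the two ends of the path at M06-2X/def2-TZVP//B3LYP-D3(BJ)/def2-SVP in the gas phase.

The remaining level on our list has a barrier of 70.9 kcal/mol in electronic energy above the minimum at the reactant end of the path at ωB97M-V/def2-TZVP//B3LYP-D3(BJ)/def2-SVP in the gas phase, with a 13.7 kcal/mol reaction energy in electronic energy between the minima at the two ends of the path at ωB97M-V/def2-TZVP//B3LYP-D3(BJ)/def2-SVP in the gas phase. As for its shift, set against B3LYP-D3(BJ)/def2-SVP, ωB97M-V/def2-TZVP//B3LYP-D3(BJ)/def2-SVP raises the barrier, counted from the minimum at the reactant end of the path, by 8.1 kcal/mol, both in electronic energy in the gas phase.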